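`C[C:4](O[C:1](C)=[C:6](C)C)=[O:7]`

Methyl groups sit on three of the four reacting atoms in this case: one on C4, one on C1 and two on C6. The fourth, O7, is the carbonyl oxygen on C4, and an ester oxygen joins C4 to C1. The reaction as drawn is `C[C:4](O[C:1](C)=[C:6](C)C)=[O:7]>>C[C:4]12O[C:1]1(C)[C:6](C)(C)[O:7]2`. C4-C1 forms and C6-O7 forms, while C1-C6 drops to a single bond and C4-O7 drops to a single bond. No hydrogen moves, and the ester oxygen keeps both of its bonds on the two sides of the arrow. The product holds a three-membered ring of C4, that oxygen and C1, and it shares the new bond between C4 and C1 with a four-membered ring of C4, C1, C6 and O7.

At the saddle point the reacting atoms form a ring of four atoms. That saddle point and the minima on both sides were optimised at B3LYP-D3(BJ)/def2-SVP, and each other level here is a single point on those geometries. This discussion covers that one saddle point and those levels, and it ranks none of them. How high does the saddle point stand at the level of its own geometry? What do the single points give for the same structures, and how far does each number lie from the first?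

Unless something else is named, an energy here is an electronic energy at B3LYP-D3(BJ)/def2-SVP in the gas phase, and a barrier is counted from the minimum at the reactant end of the path. For this step the calculation finds a 77.5 kcal/mol barrier in electronic energy above the minimum at the reactant end of the path at B3LYP-D3(BJ)/def2-SVP in the gas phase. The single points come next. The first yields a 78.8 kcal/mol barrier in electronic energy above the minimum at the reactant end of the path at B3LYP/def2-SVP//B3LYP-D3(BJ)/def2-SVP in the gas phase. The second yields a 78.7 kcal/mol barrier in electronic energy above the minimum at the reactant end of the path at M06-2X/def2-TZVP//B3LYP-D3(BJ)/def2-SVP in the gas phase. The third yields a 76.0 kcal/mol barrier in electronic energy above the minimum at the reactant end of the path at ωB97M-V/def2-TZVP//B3LYP-D3(BJ)/def2-SVP in the gas phase.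

Now the two ends of the path. The optimised minima themselves give a reaction energy of 38.9 kcal/mol in electronic energy between the minima at the two ends of the path at B3LYP-D3(BJ)/def2-SVP in the gas phase. The single points on those minima start with a reaction energy of 39.4 kcal/mol in electronic energy between the minima at the two ends of the path at B3LYP/def2-SVP//B3LYP-D3(BJ)/def2-SVP in the gas phase. Next stands a reaction energy of 34.1 kcal/mol in electronic energy between the minima at the two ends of the path at M06-2X/def2-TZVP//B3LYP-D3(BJ)/def2-SVP in the gas phase. The last of the series is a reaction energy of 33.3 kcal/mol in electronic energy between the minima at the two ends of the path at ωB97M-V/def2-TZVP//B3LYP-D3(BJ)/def2-SVP in the gas phase.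

What separates the barriers, level by level? First the dispersion term, taken alone. At B3LYP-D3(BJ)/def2-SVP, in electronic energy, the D3(BJ) dispersion term lowers the barrier, counted from the minimum at the reactant end of the path, by 1.3 kcal/mol. Set against B3LYP-D3(BJ)/def2-SVP, M06-2X/def2-TZVP//B3LYP-D3(BJ)/def2-SVP raises the barrier, counted from the minimum at the reactant end of the path, by 1.2 kcal/mol, both in electronic energy in the gas phase. Last of all, set against B3LYP-D3(BJ)/def2-SVP, ωB97M-V/def2-TZVP//B3LYP-D3(BJ)/def2-SVP lowers the barrier, counted from the minimum at the reactant end of the path, by 1.5 kcal/mol, both in electronic energy in the gas phase.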